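`C1C[N+:6]([O-:8])=[CH:9]C1.C[N:7]=[C:3]=O`

Student: What happens to this cycloaddition when the methyl group on N7 is swapped for a 4-nitrophenyl group?

Tutor: Let me sharpen that: at the transition state, what differs between the two reactions? Here is the first one as drawn: `C1C[N+:6]([O-:8])=[CH:9]C1.C[N:7]=[C:3]=O>>C[N:7]1[C@H:9]2CCC[N:6]2[O:8][C:3]1=O`. In `[O-:8][N+:6]1=[CH:9]CCC1`, N6 carries O8 and is doubly bonded to C9. In `C[N:7]=[C:3]=O`, N7 carries the methyl group and is doubly bonded to C3, which also holds a second oxygen. Two bonds form, C9-N7 and O8-C3, so a new five-membered ring closes. C9-N6 drops to a single bond, and N7-C3 drops to a single bond. The second reaction uses `O=C=Nc1ccc([N+](=O)[O-])cc1` and keeps the same cyclic partner. I will call the two reactions the methyl member and the 4-nitrophenyl member.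

The changed group stands directly on N7, an atom that gains a new bond. That leaves several open questions. How high is each barrier? How long is each new bond at the transition state? What charge sits on the reacting atoms?

Start with the barrier. Energies are given in electronic energy at ωB97M-V/def2-TZVP//B3LYP-D3(BJ)/def2-SVP in the gas phase and a barrier is counted from the separated molecules, unless something else is named. In the calculation, going from the methyl member to the 4-nitrophenyl member lowers the barrier in electronic energy above the separated molecules at ωB97M-V/def2-TZVP//B3LYP-D3(BJ)/def2-SVP in the gas phase by 7.6 kcal/mol, from 8.5 kcal/mol to 0.9 kcal/mol.

Now look at the two transition states. Bond orders are Wiberg bond orders in the IAO basis and charges are IAO charges, at B3LYP-D3(BJ)/def2-SVP. The changed group stands on N7. The bond to ask about now is C9-N7. C9-N7 at the transition state of the methyl member, 2.35 Å, and that bond at the transition state of the 4-nitrophenyl member, 2.33 Å, are about the same. Then comes O8-C3, the new bond at C3, the neighbour of N7. O8-C3 at the transition state of the 4-nitrophenyl member, 1.56 Å, is shorter than that bond at the transition state of the methyl member, 1.68 Å.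

Which of the two new bonds has come further in each member? At the transition state of the methyl member, C9-N7 is less advanced than O8-C3, and O8-C3 is further along than C9-N7 at the transition state of the 4-nitrophenyl member. Where does each saddle point stand between reactants and product? The transition state of the methyl member is early, while the transition state of the 4-nitrophenyl member is central.

Where does the step end, once both new bonds have closed? In the calculation, the reaction energy in electronic energy between the separate, relaxed molecules of the two sides at ωB97M-V/def2-TZVP//B3LYP-D3(BJ)/def2-SVP in the gas phase for the methyl member, -36.4 kcal/mol, and that for the 4-nitrophenyl member, -36.1 kcal/mol, are about the same.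

Turn next to the charges, beginning with the atom that bears the group. The charge on N7 at the transition state of the methyl member, -0.46 e, is more negative than that at the transition state of the 4-nitrophenyl member, -0.43 e. O8, the atom that bonds to C3, comes next: the charge on O8 at the transition state of the 4-nitrophenyl member, -0.32 e, is more positive than that at the transition state of the methyl member, -0.37 e.

Does the charge on O8 go along with the barrier here?

In this pair the lower barrier in electronic energy above the separated molecules at ωB97M-V/def2-TZVP//B3LYP-D3(BJ)/def2-SVP in the gas phase goes with the less negative charge on O8 at the transition state.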